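In `NC(=O)C[C@H:1]([OH:8])[CH3:2]` the reacting carbon C1 bears four substituents: the hydroxyl oxygen O8, the methyl carbon C2, one hydrogen and a methylene group that links it to a primary amide. H8 is the hydroxyl hydrogen on O8. The step as drawn runs `NC(=O)C[C@H:1]([OH:8])[CH3:2]>>[CH4:2].NC(=O)C[CH:1]=[O:8]`.

The steps of one class all share one pattern of changing bonds between the same elements; in this step a carbon-hydrogen bond forms, a carbon-carbon bond breaks, a hydrogen-oxygen bond breaks and a carbon-oxygen single bond becomes a double bond; the members are steps that start from one molecule, taken from two public data sets and computed anew. The sorting looks at the changing bonds and at which of them share an atom, at nothing beyond in the molecule; the members hold up to 10 non-hydrogen atoms.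

What kind of molecule enters the step? It is a secondary alcohol and an amide in one molecule, and its one stereocentre is C1.

Where does H8 go? The O8-H8 bond breaks and the C2-H8 bond forms, which places H8 on C2, the carbon of the methyl group. At the saddle point the reacting atoms C1, C2, H8 and O8 form a ring of four atoms.

Which bond parts the carbon skeleton? The C2-C1 bond breaks, and this separates the methyl carbon from the chain. In the same step C1-O8 rises to a double bond.

What is new in the products? C2 now bears four hydrogens, as methane, `C`. C1 is the carbon of an aldehyde group in `NC(=O)C[CH:1]=[O:8]`, with its double bond to O8 and one hydrogen, and it is a stereocentre no more. O8 bears no hydrogen.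

One level throughout, B3LYP-D3(BJ)/def2-SVP, gas phase, geometries and harmonic frequencies included; in this class one molecule passes through the saddle point; each barrier is taken from the minimum at the reactant end of the path. Vibrations keep half a quantum each even at absolute zero: the zero-point energy; its change on the way to the saddle point goes into the barrier. With zero-point energy the barrier of this step reads 80.7 kcal/mol, in electronic energy 86.2 kcal/mol: they differ by the correction, -5.5 kcal/mol. In the 191 steps counted for this class the median correction is -4.9 kcal/mol, four in five from -5.7 kcal/mol to -3.9 kcal/mol; this step's correction lies inside that range. To estimate a further step of this class, take 4.9 kcal/mol off its electronic barrier and expect to be within 1.0 kcal/mol, as for at least four in five counted steps. 86.2 kcal/mol less 4.9 kcal/mol leaves 81.3 kcal/mol; computed: 80.7 kcal/mol; the gap, 0.6 kcal/mol, lies inside the margin.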